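Begin at the reactant end of the path, before any bond has started to change. You have two separate molecules, and the reaction as drawn is `Fc1ccccc1[C:6]([CH:4]=[C:8]=[O:5])=[O:1].FC(F)(F)[CH:10]=[O:9]>>Fc1ccccc1[C:6]1=[CH:4][C:8](=[O:5])[O:9][C@@H:10](C(F)(F)F)[O:1]1`. As drawn, from left to right, this step is a [4+2] cycloaddition of an alpha-oxoketene with a carbonyl compound to a 1,3-dioxin-4-one.

What are the two partners? The ketene partner is `Fc1ccccc1[C:6]([CH:4]=[C:8]=[O:5])=[O:1]`. Walk along its atoms: O5 is double-bonded to C8, C8 is double-bonded to C4, and C4 is singly bonded to C6. C6 is a ketone carbon, double-bonded to O1. So O1, C6, C4 and C8 make one unbroken chain, with O5 on C8 at the end of it. The carbonyl partner is `FC(F)(F)[CH:10]=[O:9]`, an aldehyde in which C10 is double-bonded to O9.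

What sits on the reacting atoms? C6 bears an aryl ring, with a fluorine on the ring carbon next to the one attached to C6. C4 bears one hydrogen. C8 bears O5 and no further group. C10 bears one hydrogen and a trifluoromethyl group, so three fluorines sit on the carbon next to C10.

Now the bonds. Two bonds form, both between the partners. O1-C10 forms, joining the ketone oxygen to the aldehyde carbon. C8-O9 forms, joining the ketene carbon to the aldehyde oxygen. Does any bond break? As drawn, none does; the other changes are changes of bond order. C6-C4 rises to a double bond. O1-C6 drops to a single bond. C4-C8 drops to a single bond. C10-O9 drops to a single bond. In the drawing, O5 stays on C8 as a carbonyl oxygen.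

Where does that leave you? At the product end stands `Fc1ccccc1[C:6]1=[CH:4][C:8](=[O:5])[O:9][C@@H:10](C(F)(F)F)[O:1]1`. Walk round it: from C6 to C4, to C8, to O9, to C10, to O1 and back to C6. The drawn product has a six-membered ring. What do the atoms carry there? C6 keeps its aryl ring and has its double bond to C4. C10 carries the trifluoromethyl group, one hydrogen and the two ring oxygens O1 and O9, and it is drawn as a stereocentre.

A bond's progress is the share made of its change in Wiberg bond order from end to end of the path; the energies, electronic, in the gas phase, at B3LYP-D3(BJ)/def2-SVP, count from the complex of the two partners. 4.7 kcal/mol up to the saddle point, -26.5 kcal/mol from end to end of the path. The saddle point in numbers: O1-C10 1.97 Å (bond order 0.29) and C8-O9 2.13 Å (bond order 0.18). The 91 steps of its class, computed alike, have a median of 24% for how far the two forming bonds have come at the saddle point, and eight of ten lie between 21% and 31%; here it is 23% on the mean: this step lies inside that span. These steps split at their median reaction energy, -23.1 kcal/mol: the more downhill half has its saddle points at a median of 23%, the other half at 27%: in this class the bonds have come less far at the saddle points of the more downhill steps; this step is of the more downhill half. Three classes computed alike, in the order of their median reaction energies, each with that median and with the median of how far the bonds have come at its saddle points: 205 steps of the kind a Curtius rearrangement: -47.6 kcal/mol, 34%; this step's own class, 91 steps: -23.1 kcal/mol, 24%; 482 steps of the kind a retro-hetero-Diels-Alder loss of carbon dioxide from a 3,6-dihydro-2-pyranone to a diene: -0.4 kcal/mol, 53%. In this step's class the bonds have come within 7 points of the class's median in eight of ten or more of the steps: so much to allow for on a next step of the class; less far the more downhill that next step is. At the more reliable ωB97M-V/def2-TZVP the median reaction energy for the Curtius rearrangement would be about -56 kcal/mol in place of -47.6 kcal/mol.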